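The forecaster thought at once of a shift of the imidoyl carbon across a three-atom unit. That much can be checked on the drawn structures. In `[H]/N=[C:9](/C)[CH:5](N)[C:8](C)=[O:2]` the carbon C9 carries an imine nitrogen and a methyl group and is bonded to C5, which bears the amino group and sits next to the carbonyl carbon C8. In `[H]/N=[C:9](/C)[O:2]/[C:8](C)=[CH:5]/N` the same C9 is bonded to O2. So C9-C5 breaks, C9-O2 forms, C8-C5 rises to a double bond and C8-O2 drops to a single bond. The reacting atoms C9, C5, C8 and O2 close a ring of four atoms at the transition state.

What would such a ring cost? The forecaster reasoned that a migrating carbon tied to two centres at once in a four-membered arrangement should overlap poorly with both. It reasoned that no roomier cyclic route would be open, so the price should be intrinsically high. The forecaster argued that O2 could begin to bond to the acyl-like C9 and that the amino group on C5 could support negative character growing there. These helpers were expected to take something off the cost, but the barrier was still expected to stay high.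

How long would the two bonds be at the top? The forecaster expected C9-C5 to be stretched beyond a normal single bond. It thought that C9-O2 should be somewhat shorter, since oxygen is the smaller atom. The forecaster judged bond making and bond breaking to be about equally advanced, so the transition state should lie centrally on the path.

Now the geometry, which has to be known before anything else. The starting point of the breaking bond is C9-C5 measuring 1.53 Å at the reactant end of the path. At the saddle point the optimised structure has C9-C5 measuring 2.15 Å at the transition state. On this stretched bond, the forecast of 2.05 Å for C9-C5 came out 0.10 Å too short, which counts as a hit. What about the new bond to oxygen? The same structure shows C9-O2 measuring 1.85 Å, and its goal is C9-O2 measuring 1.37 Å at the product end of the path. The blind forecast of 1.95 Å for C9-O2 at the transition state came out 0.10 Å too long, which counts as a hit. Is this stationary point a true saddle point? It has a single imaginary frequency of 740i cm-1, and of the stretching of the two forming and breaking bonds in the imaginary mode, C9-O2 makes up 69%.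

Lengths alone do not tell how far a bond has changed, and a second yardstick needs a definition: by bond order is meant the Wiberg bond order in the IAO basis, by charge the IAO charge, at B3LYP-D3(BJ)/def2-SVP. The two bonds to C9 come out with a bond order of 0.44 for C9-O2 at the transition state and a bond order of 0.34 for C9-C5. The backbone of the ring shows a bond order of 1.29 for C8-C5 and a bond order of 1.42 for C8-O2. Turned into progress, C9-O2 stands at 43% of its change in bond order, while C9-C5 stands at 65% of its change in bond order. By this measure bond breaking is ahead of bond making, whereas the forecaster had judged the two about equally advanced. For the pair as a whole, the two forming and breaking bonds have made 54% of their change in bond order on average. As to where the saddle point sits on the path, the blind forecast that the transition state would be central holds: the saddle point is central.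

What remains is the height, and an energy means nothing until its convention is fixed: unless something else is named, an energy here is an electronic energy at ωB97M-V/def2-TZVP on geometries from B3LYP-D3(BJ)/def2-SVP in the gas phase, and a barrier is counted from the minimum at the reactant end of the path. How do the two ends compare? The calculation finds a 9.1 kcal/mol reaction energy in electronic energy between the minima at the two ends of the path at ωB97M-V/def2-TZVP//B3LYP-D3(BJ)/def2-SVP in the gas phase. The climb through the four-membered ring comes out as a 63.6 kcal/mol barrier in electronic energy above the minimum at the reactant end of the path at ωB97M-V/def2-TZVP//B3LYP-D3(BJ)/def2-SVP in the gas phase. For this height, the blind forecast of 47.0 kcal/mol for the barrier in electronic energy above the minimum at the reactant end of the path at ωB97M-V/def2-TZVP//B3LYP-D3(BJ)/def2-SVP in the gas phase came out 16.6 kcal/mol too low.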